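`CO/[CH:7]=[CH:6]/[CH:8]=[CH2:5].CO/[CH:1]=[CH:3]/C=O`

What does exchanging the methoxy group on C7 of the diene for a trifluoromethyl group do to the barrier and the transition state of this cycloaddition? In `CO/[CH:7]=[CH:6]/[CH:8]=[CH2:5].CO/[CH:1]=[CH:3]/C=O>>CO[C@@H:7]1[CH:6]=[CH:8][CH2:5][C@H:1](OC)[C@H:3]1C=O` the diene carries a methoxy group on C7, and the dienophile carries a methoxy group on C1 and a formyl group on C3. The other diene end, C5, is a methylene end with no group on it. The trifluoromethyl member has `[CH2:5]=[CH:8]/[CH:6]=[CH:7]/C(F)(F)F` as its diene in place of `[CH2:5]=[CH:8]/[CH:6]=[CH:7]/OC`, and the dienophile `CO/[CH:1]=[CH:3]/C=O` stays. C5-C1 forms and C7-C3 forms, closing a ring of six atoms in the product, while C1-C3, C5-C8 and C7-C6 drop to single bonds and C8-C6 rises to a double bond. The changed group therefore sits on C7, an atom that gains a bond.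

The forecaster reasoned that a methoxy group on C7 would raise the diene's filled frontier orbital and strengthen donation into the dienophile. It reasoned that charge from this donor would be taken up by the aldehyde on C3 and would stabilize the transition state. The forecaster argued that the trifluoromethyl group would lower the same orbital and weaken that donation. It judged that the dienophile's own methoxy group would make it a poor acceptor, and that no inverse-demand compensation would step in. The forecaster expected the methoxy member to have the lower barrier, by a clear gap.

The setting, unless another is named: electronic energy, ωB97M-V/def2-TZVP//B3LYP-D3(BJ)/def2-SVP, the gas phase, with a barrier measured from the separated molecules. The blind forecast that the methoxy member would have the lower barrier holds: the barrier in electronic energy above the separated molecules at ωB97M-V/def2-TZVP//B3LYP-D3(BJ)/def2-SVP in the gas phase for the trifluoromethyl member, 24.8 kcal/mol, is higher than that for the methoxy member, 22.6 kcal/mol. Concerning the size of that gap, the blind forecast of 5.0 kcal/mol for the gap by which the methoxy member would lie below the other, both barriers taken in electronic energy above the separated molecules at ωB97M-V/def2-TZVP//B3LYP-D3(BJ)/def2-SVP in the gas phase, came out 2.8 kcal/mol too large. In the calculation, the barrier in electronic energy above the separated molecules at ωB97M-V/def2-TZVP//B3LYP-D3(BJ)/def2-SVP in the gas phase of the trifluoromethyl member lies 2.2 kcal/mol above that of the methoxy member.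

The next bond to ask about is C7-C3, on the atom that bears the changed group. C7-C3 at the transition state of the trifluoromethyl member, 2.33 Å, is shorter than that bond at the transition state of the methoxy member, 2.81 Å. The bond orders are of Wiberg's kind, in the IAO basis, at B3LYP-D3(BJ)/def2-SVP. The share of its change in bond order that C7-C3 has made at the transition state of the methoxy member, 15%, is smaller than that at the transition state of the trifluoromethyl member, 34%.

The other forming bond is C5-C1, at the methylene end. C5-C1 at the transition state of the trifluoromethyl member, 2.05 Å, is longer than that bond at the transition state of the methoxy member, 1.90 Å, and the share of its change in bond order that C5-C1 has made at the transition state of the methoxy member, 55%, is larger than that at the transition state of the trifluoromethyl member, 47%.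

Turning to the balance inside each member, C5-C1 is further along than C7-C3 at the transition state of the methoxy member, and the transition state of the methoxy member is early. C7-C3 at the transition state of the trifluoromethyl member, 2.33 Å, is longer than C5-C1, 2.05 Å, and the transition state of the trifluoromethyl member is central.

Over the whole step, the calculation has it that the reaction energy in electronic energy between the separate, relaxed molecules of the two sides at ωB97M-V/def2-TZVP//B3LYP-D3(BJ)/def2-SVP in the gas phase for the trifluoromethyl member, -39.0 kcal/mol, is lower than that for the methoxy member, -32.8 kcal/mol. For a second reading of the two barriers, the barrier in electronic energy above the separated molecules at B3LYP-D3(BJ)/def2-SVP in the gas phase for the methoxy member, 15.2 kcal/mol, is lower than that for the trifluoromethyl member, 17.5 kcal/mol.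

Does the C5-C1 distance at the transition state go along with the barrier in this pair?

In this pair the lower barrier in electronic energy above the separated molecules at ωB97M-V/def2-TZVP//B3LYP-D3(BJ)/def2-SVP in the gas phase goes with the shorter C5-C1 distance at the transition state.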